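`C[C:6](=O)[CH2:1]N=[C:4]=[CH2:3]`

Two bonds have to be made, C1-C4 and C6-C3, and one has to be broken, C1-C6. I read that off the drawing: `C[C:6](=O)[CH2:1]N=[C:4]=[CH2:3]>>C[C:6](=O)[CH2:3][C:4]1=N[CH2:1]1`.

Let me place the atoms. In the reactant, C1 is a methylene group between the nitrogen and C6. C6 is the carbonyl carbon, and it also bears a methyl group. The nitrogen is double-bonded to C4, and C4 is double-bonded to the terminal methylene C3. In the product, C1, the nitrogen and C4 make a ring of three atoms. The acetyl group now hangs on C3. C3 is tied to the ring carbon C4 by a single bond as drawn.

So the acetyl group leaves C1 and arrives on C3, while C1 takes hold of C4. The reacting atoms C1, C6, C3 and C4 form a ring of four atoms at the saddle point. That is my picture. I commit to it.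

Now the questions. How long are the three changing bonds at the saddle point? Which of the two new bonds has come further? Does the saddle point look like the reactant or like the product?

Lengths come next. The calculation gives C1-C4 at 1.82 Å and C6-C3 at 1.76 Å and C1-C6 at 1.94 Å at the transition state.

Lengths alone do not tell me each bond's share of its change. I need bond orders, and a convention for them: the charges are IAO charges and the bond orders are of Wiberg's kind, in the IAO basis, at B3LYP-D3(BJ)/def2-SVP on the data set's geometries. On the two new bonds the calculation finds that C6-C3 has made 66% of its change in bond order at the transition state, and that C1-C4 has made 37% of its change in bond order. At the transition state, C1-C4 is less advanced than C6-C3. For the bond that holds the acetyl group to its old carbon, C1-C6 has made 45% of its change in bond order at the transition state. How does the acetyl group's new bond compare with its old one? C6-C3 is further along than C1-C6 at the transition state.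

What about the double bond drawn between C3 and C4 in the reactant? The calculation gives a bond order of 1.19 for C3-C4 at the transition state.

Where does the saddle point stand overall? By the calculation, the three forming and breaking bonds have made 50% of their change in bond order on average, and the transition state is central.

Only now do I ask about height. For that I fix a convention: the level is B3LYP-D3/TZVP in the gas phase and the energies are given in electronic energy, unless something else is named; a barrier is counted from the reactant as the data set optimised it on its own. The energies are the RGD1 data set's own, at B3LYP-D3/TZVP; the set assigned the saddle point to this reaction with a trained classifier and reports no path followed from it at a DFT level; bond orders and charges are ours, at B3LYP-D3(BJ)/def2-SVP on the data set's geometries. How high is the climb? The calculation gives a barrier of 74.0 kcal/mol in electronic energy at B3LYP-D3/TZVP in the gas phase (above the reactant as the data set optimised it on its own). How do the two sides compare? The calculation gives a reaction energy in electronic energy at B3LYP-D3/TZVP in the gas phase (between the molecules of the two sides, each as the data set optimised it on its own) that comes to 13.4 kcal/mol. And the way back? For that the calculation gives a reverse barrier of 60.6 kcal/mol in electronic energy at B3LYP-D3/TZVP in the gas phase (above the product as the data set optimised it on its own).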